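The reactant `C/[C:9]([OH:1])=[C:2](\O)[CH:3](C)[NH2:7]` is an enediol with an aminoethyl terminus. C9 carries a methyl group and the hydroxyl oxygen O1, which holds H1. C9 is double-bonded to C2, and C2 bears a second hydroxyl group. C2 is in turn joined to C3, a saturated carbon that carries a methyl group, the amino nitrogen N7 and the hydrogen H3. The products are `C[C:9](=[O:1])/[C:2](O)=[C:3](/C)[NH2:7]` and `[H][H]`. Reading the two sides against each other, O1-H1 breaks, C3-H3 breaks, and H1-H3 forms. In the skeleton, C9-O1 rises to a double bond, C2-C9 drops to a single bond, and C3-C2 rises to a double bond. The atoms O1, H1, H3, C3, C2 and C9 close a ring of six in the transition state.

From the structures alone, the forecaster reasoned that the two hydrogens should differ in character. It thought that H1 on the enol oxygen would behave as a proton and that H3 would behave as a hydride under the push of the amino group. The forecaster therefore expected C3-H3 to lengthen at the outset and H3 to approach H1 while H1 would remain attached to O1. On the sequence it expected H1-H3 to change before O1-H1. The forecaster pictured a single saddle point but a path that would run in two stages, hydride departure and then proton release. It also assumed that the loss of dihydrogen would cost energy overall and that the saddle would already hold a good share of the new bonds, so the transition state should be late. The forecaster judged that the amino group and the conjugated product would ease the elimination and that the barrier should nonetheless stay large.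

Two conventions are needed to follow the path. For the energies, the level is B3LYP-D3(BJ)/def2-SVP in the gas phase and the energies are given in electronic energy, unless something else is named; a barrier is counted from the minimum at the reactant end of the path. For the bonds, by bond order is meant the Wiberg bond order in the IAO basis.

The place to look on the way up is the pair of hydrogens and the two atoms that hold them: at 24% of the stretch of the path in which the bonds change the electronic energy at B3LYP-D3(BJ)/def2-SVP in the gas phase is 31.5 kcal/mol above the minimum at the reactant end of the path, with H1-H3 at 1.21 Å (bond order 0.19), C3-H3 at 1.52 Å (0.59), O1-H1 at 1.09 Å (0.66).

Where does the top of the path lie? The calculation finds that the transition state comes at 40% of the stretch of the path in which the bonds change. On the position of the saddle, the blind forecast that the transition state would be late does not hold: judged by how far the bond changes have come, the transition state is central.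

Beyond the top, the same three distances are worth reading again, now with an eye on what remains of the bonds to C3 and O1: at 49% of the stretch of the path in which the bonds change the electronic energy at B3LYP-D3(BJ)/def2-SVP in the gas phase is 37.5 kcal/mol above the minimum at the reactant end of the path, with H1-H3 at 0.91 Å (bond order 0.61), C3-H3 at 1.77 Å (0.21), O1-H1 at 1.39 Å (0.30).

How are the three changes distributed along the path? According to the calculation, C3-H3 reaches half of its change at 32% of the stretch of the path in which the bonds change, and O1-H1 reaches half of its change at 39% of that stretch. For the new bond, H1-H3 reaches half of its change at 42% of that stretch. On the sequence, the blind forecast that H1-H3 would change before O1-H1 along the path stays open: the calculation does not settle it. On the shape of the path, the forecast that the path would run in two stages does not hold: the path has a single stage.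

There remains the height of the climb. The calculation gives a 38.9 kcal/mol barrier in electronic energy above the minimum at the reactant end of the path at B3LYP-D3(BJ)/def2-SVP in the gas phase. Single-point energies on the same geometries give a 47.3 kcal/mol barrier in electronic energy above the minimum at the reactant end of the path at ωB97M-V/def2-TZVP//B3LYP-D3(BJ)/def2-SVP in the gas phase. As to the estimate made from the structures, the blind forecast of 52.0 kcal/mol for the barrier in electronic energy above the minimum at the reactant end of the path at B3LYP-D3(BJ)/def2-SVP in the gas phase came out 13.1 kcal/mol too high.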